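Here is the reaction as drawn, and you begin with the groups on its reacting atoms: `C[S@@:2]([C@@H:8](C#N)[CH3:9])=[O:3]>>N#C[CH:8]=[CH2:9].C[S:2][OH:3]`. As drawn, from left to right, this step is a sulfoxide syn elimination. What sits on sulfur in `[CH3:9][C@H:8](C#N)[S@:2](C)=[O:3]`? S2 carries a methyl group, the doubly bonded oxygen O3 and the carbon C8. What sits on C8? Besides S2, it bears one hydrogen, a cyano group and C9. And C9? It is a methyl carbon, and H9 is one of its three hydrogens. You can also read two stereocentres off the drawing, one at S2 and one at C8, and you will find no formal charge anywhere in the molecule as drawn.

Which bonds have to change? Follow H9 from carbon to oxygen: the C9-H9 bond breaks and the new O3-H9 bond forms. The C8-S2 bond also breaks, and that is what splits the molecule in two. C9-C8 rises to a double bond, and S2-O3 drops to a single bond. That makes two bonds broken, one bond formed and two bonds whose order changes. What about the cyano group and the methyl group on S2? They stand on reacting atoms, but their own bonds stay as drawn. Where do the reacting atoms stand at the saddle point? They form a ring of five atoms: S2, O3, H9, C9 and C8. And what do you have at the end? You have two molecules: `[CH2:9]=[CH:8]C#N`, with the cyano group on its new double bond, and `C[S:2][OH:3]`, in which S2 now bears the methyl group and O3, and O3 bears the former H9.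

Electronic energies in the gas phase, barriers from the reactant at its lowest located minimum; both levels on geometries from B3LYP-D3(BJ)/def2-SVP. This step's barrier is 19.0 kcal/mol at B3LYP/def2-SVP and 19.3 kcal/mol at B3LYP-D3(BJ)/def2-SVP: it moves by +0.3 kcal/mol. Its class, 35 steps computed alike, has a median of +0.7 kcal/mol for that change, with eight of ten from -0.3 kcal/mol to +1.2 kcal/mol: this step lies inside that span. In eight of ten or more of these steps the class's median, added to the barrier at B3LYP/def2-SVP, gave the barrier at B3LYP-D3(BJ)/def2-SVP to within 1.0 kcal/mol: on a next step of the class computed alike allow for that much. On this step itself 19.0 kcal/mol with the median added gives 19.7 kcal/mol, 0.4 kcal/mol from the 19.3 kcal/mol at B3LYP-D3(BJ)/def2-SVP: within that allowance; taken as it is, the barrier at B3LYP/def2-SVP misses that at B3LYP-D3(BJ)/def2-SVP by 0.3 kcal/mol; this step is itself among the 35 steps counted. With the geometries unchanged, a better level, ωB97M-V/def2-TZVP, gives this step a barrier of 33.3 kcal/mol.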